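`N#Cc1ccc(C[N+:5]([B-:6](F)(F)[CH2:1][CH:8]=[CH2:9])=[CH2:3])cc1>>N#Cc1ccc(C[N:5]([B:6](F)F)[CH2:3][CH2:9][CH:8]=[CH2:1])cc1`

`F[B-:6](F)([CH2:1][CH:8]=[CH2:9])[N+:5](Cc1ccco1)=[CH2:3]>>F[B:6](F)[N:5](Cc1ccco1)[CH2:3][CH2:9][CH:8]=[CH2:1]`

The two reactions drawn here belong to one class: read from left to right, each is a transfer of the allyl group from boron to the imine carbon within the adduct of an allylborane with an imine, over a ring of six, giving an aminoborane.

What stays the same in both reactions is the reacting core. In the 4-cyanophenyl member and the 2-furyl member alike, boron B6 carries two fluorine atoms and an allyl group, attached through its methylene carbon C1, with C8 as the middle carbon and C9 as the terminal carbon, doubly bonded to C8. B6 is also bonded to the imine nitrogen N5, and N5 is doubly bonded to the methylene carbon C3. The formal charges are minus on B6 and plus on N5. The ring of six runs through B6, N5, C3, C9, C8 and C1. C9-C3 forms and C1-B6 breaks. C8-C1 rises to a double bond, while C9-C8 and N5-C3 each drop to a single bond. The one changed group stands on an unlabelled methylene carbon, which is bonded to N5. The 4-cyanophenyl member has a benzene ring there, with the cyano group opposite the point of attachment. The 2-furyl member has a ring of five atoms, four carbons and one oxygen, attached through the carbon next to the oxygen. Either group thus lies further off from the reacting atoms, separated from N5 by that methylene carbon. The products are aminoboranes: N5 has single bonds to B6, C3 and the unlabelled methylene carbon, B6 retains its two fluorine atoms, neither atom bears a formal charge, and C3, C9, C8 and C1 form a chain on nitrogen that ends in the C8-C1 double bond.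

Either member's barrier starts from the reactant at its lowest located minimum; which barrier is the lower is said only for gaps over 1.0 kcal/mol; the level and the medium stay the same throughout: B3LYP-D3(BJ)/def2-SVP, in the gas phase; both kinds of energy are computed on one set of geometries, optimised at B3LYP-D3(BJ)/def2-SVP, with the harmonic frequencies from there; for the free energies every molecule counts as an ideal gas at 1 atm and 298.15 K. The members are compared by their boat transition states, and the chair ones are left out. In electronic energy, the 4-cyanophenyl member has a barrier of 10.9 kcal/mol and the 2-furyl member one of 10.2 kcal/mol; the gap, 0.7 kcal/mol, is too close to call. In free energy one finds a barrier of 13.5 kcal/mol for the 4-cyanophenyl member and of 11.8 kcal/mol for the 2-furyl member, a gap of 1.7 kcal/mol with the 2-furyl member as the lower. Going from electronic energy to free energy, the barrier of the 4-cyanophenyl member moves by +2.6 kcal/mol, that of the 2-furyl member by +1.6 kcal/mol; the gap between the two, counted as the 2-furyl member's barrier less the 4-cyanophenyl member's, changes from -0.7 kcal/mol to -1.7 kcal/mol, by 1.0 kcal/mol. Over 101 counted pairs, made of 97 reactions of this class, a single barrier moves by a median of 1.6 kcal/mol, the gap of a pair by a median of 0.3 kcal/mol, signs left aside; eight of ten gaps stay within 0.7 kcal/mol; 71 of the pairs have a gap that is called in electronic energy: in free energy the order is kept in 64 of these, turned round in none and too close to call in 7; this pair is among those counted. Should a further pair of this class come up, the gap in electronic energy stands for the gap in free energy, give or take 0.7 kcal/mol in eight cases of ten; the barriers themselves move at least twice as far: 1.6 kcal/mol in the median against 0.3 kcal/mol; none of these numbers says how accurate the harmonic treatment is. The gap of this pair moves by 1.0 kcal/mol, which lies beyond the 0.7 kcal/mol that covers eight cases of ten; too close to call in electronic energy, the pair's order is called in free energy: the 2-furyl member has the lower barrier.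

How often such an estimate holds was counted on some computed cases of the class; for further cases it may hold less often.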